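The step under discussion is drawn as `C[C:10]#[N+:1][C-:6](c1ccc(Cl)cc1)/[CH:2]=[C:9](/C)[CH3:3]>>C/[CH:10]=[N:1]/[C:6](c1ccc(Cl)cc1)=[CH:2]\[C:9](C)=[CH2:3]`. In the reactant, C10 carries a methyl group and is joined through N1 to C6. C6 bears a chlorophenyl group and the vinyl carbon C2, and C2 is double-bonded to C9. C9 carries two methyl groups, and one of them is C3, which holds H3. As drawn, from left to right, this step is a [1,6] shift of hydrogen from a methyl group, cis to the dipole on the far carbon of the vinyl group, to the nitrile carbon of a C-vinyl nitrile ylide, giving a 2-azatriene. From the two drawings, H3-C3 breaks and H3-C10 forms. Along the chain between these sites, C3-C9 rises to a double bond, C9-C2 drops to a single bond, C2-C6 rises to a double bond and N1-C10 drops from a triple to a double bond.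

The saddle point and the minima on both sides were optimised at B3LYP-D3(BJ)/def2-SVP, and each of the other levels discussed here is a single point on those structures. Two questions are open. How high is the barrier to moving H3 from C3 to C10, and how far does that number differ from level to level? The level is B3LYP-D3(BJ)/def2-SVP in the gas phase, the energies are given in electronic energy and a barrier is counted from the reactant at its lowest located minimum, unless something else is named. The passage of H3 meets a barrier that comes to 10.7 kcal/mol above the reactant at its lowest located minimum, in electronic energy at B3LYP-D3(BJ)/def2-SVP in the gas phase. The single-point series opens with a barrier that comes to 11.5 kcal/mol above the reactant at its lowest located minimum, in electronic energy at B3LYP/def2-SVP//B3LYP-D3(BJ)/def2-SVP in the gas phase. Beside it stands a barrier that comes to 10.9 kcal/mol above the reactant at its lowest located minimum, in electronic energy at B3LYP-D3(BJ)/6-31G(d)//B3LYP-D3(BJ)/def2-SVP in the gas phase. The series closes with a barrier that comes to 12.0 kcal/mol above the reactant at its lowest located minimum, in electronic energy at ωB97X-D/def2-SVP//B3LYP-D3(BJ)/def2-SVP in the gas phase.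

Now the energy of the whole step, from the reactant to the product. On the structures as optimised, the calculation finds a -18.6 kcal/mol reaction energy between the reactant and the product, each at its lowest located minimum, in electronic energy at B3LYP-D3(BJ)/def2-SVP in the gas phase. The first single point gives a -18.0 kcal/mol reaction energy between the reactant and the product, each at its lowest located minimum, in electronic energy at B3LYP/def2-SVP//B3LYP-D3(BJ)/def2-SVP in the gas phase. The second gives a -20.4 kcal/mol reaction energy between the reactant and the product, each at its lowest located minimum, in electronic energy at B3LYP-D3(BJ)/6-31G(d)//B3LYP-D3(BJ)/def2-SVP in the gas phase. The third gives a -20.1 kcal/mol reaction energy between the reactant and the product, each at its lowest located minimum, in electronic energy at ωB97X-D/def2-SVP//B3LYP-D3(BJ)/def2-SVP in the gas phase.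

What remains is the distance of each single-point barrier from the barrier at the level of the geometry, for this one saddle point alone, with the levels taken in the same order. Set against B3LYP-D3(BJ)/def2-SVP, B3LYP/def2-SVP//B3LYP-D3(BJ)/def2-SVP moves the barrier, counted from the reactant at its lowest located minimum, by 0.8 kcal/mol: the two values count as about the same; both barriers are in electronic energy in the gas phase. In the case of the second, set against B3LYP-D3(BJ)/def2-SVP, B3LYP-D3(BJ)/6-31G(d)//B3LYP-D3(BJ)/def2-SVP moves the barrier, counted from the reactant at its lowest located minimum, by 0.2 kcal/mol: the two values count as about the same; both barriers are in electronic energy in the gas phase. Finally, set against B3LYP-D3(BJ)/def2-SVP, ωB97X-D/def2-SVP//B3LYP-D3(BJ)/def2-SVP raises the barrier, counted from the reactant at its lowest located minimum, by 1.3 kcal/mol; both barriers are in electronic energy in the gas phase.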